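Start with the bond that forms and the bond that breaks in this step: `[Pd+:4]([c:1]1c(F)ccc2nc(sc21)-c1csc(S(=O)(=O)N)c1)(<-[OH:6][B-:5]([c:2]1ccc(F)cc1)(O)O)<-[P:3](c1ccccc1)(c1ccccc1)c1ccccc1>>[Pd:4](<-[OH:6][B:5](O)O)(<-[P:3](c1ccccc1)(c1ccccc1)c1ccccc1)([c:1]1c(F)ccc2nc(-c3csc(S(=O)(N)=O)c3)sc12)[c:2]1ccc(F)cc1`

The bond Pd4-C2 is completed, and C2-B5 is lost. As drawn, the step is a transmetalation from a bound boronate. Pd4 holds C1 of a fluorinated benzothiazole ring system, which carries a thiophene with a sulfonamide group, and it also holds O6 of the borate. What else does the metal hold in the drawing? P3 belongs to triphenylphosphine. B5 carries O6, its hydroxyl groups and C2 of a fluorophenyl ring, with the fluorine para to C2. The drawing leaves it out, but C2 bridges B5 and Pd4 from the start. The origin of the geometries and energies is a neural network potential, OrbMol v2.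

The forecaster read the start as a neutral but charge-separated complex, with a cationic palladium holding an anionic borate through O6 and the ipso carbon C2 already leaning onto the metal. Much of the approach seemed already paid for, and the step looked like a stretch of C2-B5 while the aryl slid from boron to palladium through a compact ring of Pd4, O6, B5 and C2. The forecaster took the electron-poor aryl on C1 to keep palladium electrophilic, and judged the para fluorine on the migrating ring a mild drag on its nucleophilicity, largely offset by its donation into the ring. The phosphine across from the incoming carbon seemed likely to hold the forming bond somewhat long at the saddle, and the barrier was put at a modest level. The collapse of the charge separation into a neutral diaryl palladium with boric acid held by a weak dative bond, along with boron relaxing to planar with strong donation from its oxygens, promised a clearly downhill step. An exothermic, pre-organised step suggested a fairly early saddle, with Pd4-C2 only moderately longer than its final value and C2-B5 stretched only part of the way.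

The potential mimics ωB97M-V/def2-TZVPD. The forecast now meets the calculation. Barriers start from the starting minimum, in gas-phase electronic energy, unless said otherwise. The step takes a climb of 10.6 kcal/mol in electronic energy to the saddle point. The path was followed from one starting conformer. The guess for the barrier in electronic energy, 10.0 kcal/mol, ended up 0.6 kcal/mol too low. Add thermal terms and you get a free energy barrier of 10.2 kcal/mol at 298 K (low modes after Grimme). How far downhill does it run? The step ends 9.5 kcal/mol below its start in electronic energy. The guess for end minus start in electronic energy, -18.0 kcal/mol, was 8.5 kcal/mol too low. In free energy at 298 K the end lies at -9.5 kcal/mol against the start. The profile also holds a barrier of 20.1 kcal/mol in electronic energy for the way back.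

Now the bonds. Pd4-C2 is 2.31 Å at the start, 2.13 Å at the transition state and 2.03 Å at the end. The guess for the forming bond at the saddle point, 2.23 Å, turned out 0.10 Å too long. C2-B5 runs from 1.65 Å at the start to 1.99 Å at the saddle point. The forecast of 1.87 Å for the breaking bond at the transition state proved 0.12 Å too short. Where do the ligands sit? At the saddle point the four atoms on Pd4 pair off, C2 across from P3 and O6 across from C1. Pd4-C1 stays at 1.98 Å throughout. Inside the bridge, the angle Pd4-C2-B5 runs from 84° at the start to 77° at the transition state. What does boron do meanwhile? At the start the sum of the three oxygen-boron-oxygen angles at B5 is 329°, at the transition state 343°, at the end 360°, and at the start B5-O6 is 1.56 Å, at the saddle point 1.49 Å, at the end 1.40 Å. Just this step of the cycle was calculated.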